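`C/[N:7]=[O+:5]\[CH2-:2].O[CH3:3]`

Ring of bond changes at the saddle point: five atoms, C2, C3, H3, N7 and O5. Trace it round. C2 is the methylene end of `C/[N:7]=[O+:5]\[CH2-:2]`, drawn with a negative formal charge. O5 sits next to it with a positive formal charge and is double-bonded to N7, which carries a methyl group. The partner is `O[CH3:3]`, and it brings C3 together with one of its hydrogens, H3.

What has to happen to reach `C[NH:7][O:5][CH2:2][CH2:3]O`? C2-C3 forms, which joins the two molecules through carbon. C3-H3 breaks and N7-H3 forms, so the hydrogen goes from carbon to nitrogen in the same step. In the product N7 is single-bonded to O5 and both formal charges are gone. The hydroxyl group on C3 is carried along unchanged.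

The structures of the saddle point and of the minima were optimised at B3LYP-D3(BJ)/def2-SVP; the two further levels are single points on those structures. Note to self before any energies: the level is B3LYP-D3(BJ)/def2-SVP in the gas phase and the energies are given in electronic energy, unless something else is named; a barrier is counted from the separated molecules.

Open questions. How high is the climb for this step? How much does that number move when the level changes while the structures stay put? Which way does each move go?

Shifts come ahead of the absolute values. For one of the two further levels, going from B3LYP-D3(BJ)/def2-SVP to M06-2X/def2-TZVP//B3LYP-D3(BJ)/def2-SVP, in electronic energy in the gas phase, raises the barrier, counted from the separated molecules, by 1.2 kcal/mol. For the other, going from B3LYP-D3(BJ)/def2-SVP to ωB97M-V/def2-TZVP//B3LYP-D3(BJ)/def2-SVP, in electronic energy in the gas phase, moves the barrier, counted from the separated molecules, by 0.3 kcal/mol, which counts as about the same.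

Now the barriers themselves, same order of levels, as the calculation gives them: keeping the structures of the saddle point and of the minima on both sides as B3LYP-D3(BJ)/def2-SVP gave them, the barrier in electronic energy above the separated molecules in the gas phase is 27.0 kcal/mol at B3LYP-D3(BJ)/def2-SVP, 28.2 kcal/mol at M06-2X/def2-TZVP and 27.3 kcal/mol at ωB97M-V/def2-TZVP.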